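`[H]/[N:2]=[C:6](\O)[C:7](=C)[C:8](N)=O`

Two bonds carry this step: C8-N2 forms and C8-C7 breaks. In the reactant `[H]/[N:2]=[C:6](\O)[C:7](=C)[C:8](N)=O` the carbamoyl carbon C8 is bonded to C7, and C7 is bonded to C6, which bears a hydroxyl group and is doubly bonded to N2. In the product `C=[C:7]=[C:6](O)[NH:2][C:8](N)=O` the same C8 is bonded to N2.

What becomes of the atoms between the two ends? C6-C7 rises to a double bond. C6-N2 drops to a single bond. C7 keeps its double bond to the methylene carbon, so the product has two double bonds that meet at C7. N2 keeps its hydrogen throughout.

Which shape does the passage take? C8 leaves C7 and arrives at N2, and C6 links these two atoms. At the saddle point the reacting atoms N2, C6, C7 and C8 form a ring of four atoms.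

How high is the saddle point, and how does that number depend on the level at which it is evaluated? A convention is needed before any energy is named: the level is B3LYP-D3(BJ)/def2-SVP in the gas phase and the energies are given in electronic energy, unless something else is named; a barrier is counted from the minimum at the reactant end of the path. The saddle point and the minima on both sides were optimised there, and each other level is a single point on those structures.

What does the change to the first of the other levels do to the barrier? For this saddle point, going from B3LYP-D3(BJ)/def2-SVP to M06-2X/def2-TZVP//B3LYP-D3(BJ)/def2-SVP, in electronic energy in the gas phase, moves the barrier, counted from the minimum at the reactant end of the path, by 0.4 kcal/mol, which counts as about the same.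

And the change to the second of them? Here going from B3LYP-D3(BJ)/def2-SVP to ωB97M-V/def2-TZVP//B3LYP-D3(BJ)/def2-SVP, in electronic energy in the gas phase, moves the barrier, counted from the minimum at the reactant end of the path, by 0.2 kcal/mol, which counts as about the same.

What are the barriers themselves, taken in the same order of levels? For the transfer of C8 to N2, keeping the structures of the saddle point and of the minima on both sides as B3LYP-D3(BJ)/def2-SVP gave them, the barrier in electronic energy above the minimum at the reactant end of the path in the gas phase is 67.5 kcal/mol at B3LYP-D3(BJ)/def2-SVP, 67.8 kcal/mol at M06-2X/def2-TZVP and 67.2 kcal/mol at ωB97M-V/def2-TZVP.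

What does the step cost or return between its two minima? The calculation finds a 23.5 kcal/mol reaction energy in electronic energy between the minima at the two ends of the path at B3LYP-D3(BJ)/def2-SVP in the gas phase. The single point at the next level yields a 22.0 kcal/mol reaction energy in electronic energy between the minima at the two ends of the path at M06-2X/def2-TZVP//B3LYP-D3(BJ)/def2-SVP in the gas phase. The remaining level has a 24.1 kcal/mol reaction energy in electronic energy between the minima at the two ends of the path at ωB97M-V/def2-TZVP//B3LYP-D3(BJ)/def2-SVP in the gas phase.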